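What could the forecaster see? It saw the structures, the bonds that change, the level and the medium. It saw no number of the calculation. I take the same seat and begin with the drawing: `O=S(c1ccc(cc1)N1C([C@H](/[CH:1]=[C:2](/[O:4][CH2:7][CH:5]=[CH2:3])c2ccccn2)CC1=O)=O)(N)=O>>C1[C@H](C(=O)N(C1=O)c1ccc(cc1)S(=O)(=O)N)[C@H:1]([C:2](=[O:4])c1ccccn1)[CH2:3][CH:5]=[CH2:7]`

In kind, the step is the Claisen rearrangement of an allyl enol ether.

I read the reactant. C1 and C2 share a double bond. C2 carries the pyridine ring and O4. O4 carries C7. C7 is bonded to C5, and C5 is double-bonded to C3. C1 carries a carbon of another ring. That ring has five members and two carbonyl groups.

Now the changes. C3-C1 forms. C7-O4 breaks. C2-C1 drops to a single bond. O4-C2 turns into a double bond. C3-C5 becomes a single bond. C5-C7 becomes a double bond. The product has a ketone at C2, beside the pyridine ring. C5 and C7 make its terminal double bond.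

So much for the drawing. Next comes the forecaster's reasoning. The forecaster judged the unsubstituted parent to be the yardstick. The forecaster reasoned that the pyridine ring on C2 should help, because it should stabilise the fragment that develops as the carbon-oxygen bond loosens. The forecaster thought that a twist of that ring could cost some conjugation in the reactant. The forecaster judged that the extra substitution at C1 should lower the barrier slightly. The forecaster concluded that the barrier should sit below that of the parent. The forecaster expected C7-O4 to stretch beyond its length in the parent, because of the pyridine ring. The forecaster expected C3-C1 to stay long, since the group on C1 should keep the two atoms apart.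

I turn to the calculation.

Both energies and geometries stem from the neural network potential OrbMol v2. Counting starts at the reactant-side minimum, in gas-phase electronic energy, where nothing else is named.

How high is the step? I commit to one number: a barrier of 27.7 kcal/mol. The blind guess of 27.0 kcal/mol for the barrier proved 0.7 kcal/mol too low. A single starting conformer lies behind the barrier.

I record a reaction energy of -20.3 kcal/mol between the path's two minima.

Now the bonds. Bond orders are Wiberg values, by GFN2-xTB. In the enol part I read C2-C1 with a bond order of 1.42 in the transition structure and O4-C2 with a bond order of 1.35. The allyl part answers with C3-C5 with a bond order of 1.54 and C5-C7 with a bond order of 1.36.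

The new bond comes next. I read C3-C1 with a bond order of 0.34. For scale I note C3-C1 measuring 1.54 Å at the path's product end. Against that I set a C3-C1 distance of 2.21 Å in the transition state. The guess of 2.30 Å for C3-C1 proved 0.09 Å too long.

Now the bond to O4. Here I read C7-O4 with a bond order of 0.47. My yardstick is a C7-O4 distance of 1.44 Å at the path's reactant end. Beside it stands a C7-O4 distance of 1.88 Å in the transition state. The forecast of 1.98 Å for C7-O4 was 0.10 Å too long. The potential mimics ωB97M-V in def2-TZVPD. A shift fitted to DFT on like steps lowered the energy of the saddle point by three tenths of a kcal/mol.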